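Let us start at the board, with the structures and nothing else: `CCC/[C:1](C)=[S+:4]/[O-:9].COC(=O)[CH:2]=[CH2:3]>>CCC[C@:1]1(C)[S:4][O:9][C@@H:2](C(=O)OC)[CH2:3]1`.

The forecaster reasoned that the ester group would withdraw electron density and lower the empty orbital of the alkene. As drawn, from left to right, this step is a 1,3-dipolar cycloaddition of a sulfine (a thiocarbonyl oxide) to an alkene. Partner A is `CCC/[C:1](C)=[S+:4]/[O-:9]`, which bears C1, S4 and O9, and partner B is `[CH2:3]=[CH:2]C(=O)OC`, which bears C2 and C3. C1 carries a methyl group and a propyl chain, and S4 is bonded to both C1 and O9. On the other side, C2 carries the ester group and C3 is the methylene end. In the product, C1, S4, O9, C2 and C3 make up a ring of five atoms.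

The forecaster concluded that the filled orbital of partner A should interact mainly with the empty orbital of partner B. That empty orbital was expected to be largest at C3, and C1 was expected to be the most nucleophilic end of partner A. The forecaster inferred that C1-C3 should be clearly shorter at the transition state than O9-C2, which was expected to trail at the carbon bearing the ester group. The forecaster judged that the two alkyl groups on C1 would keep C1-C3 from running too far. The forecaster concluded with a figure for each of the two lengths. Partner A was expected to be a reactive dipole and cheap to distort, and partner B should be activated by its ester group. The forecaster inferred a figure for the barrier from these two points. The forecaster reasoned that both forming bonds would stay longer than their final single bonds at the transition state; an early transition state should result.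

Now we turn to the calculation. The path runs in one stage. We take the bond between the two carbons now, where the path ends with a C1-C3 distance of 1.55 Å at the product end of the path, and the saddle point has a C1-C3 distance of 2.12 Å at the transition state. The forecast of 2.22 Å for C1-C3 is 0.10 Å longer than the calculated value and counts as a hit. On the oxygen side, the path ends with an O9-C2 distance of 1.43 Å at the product end of the path, and the saddle point has an O9-C2 distance of 2.22 Å at the transition state. The forecast of 2.45 Å for O9-C2 is 0.23 Å longer than the calculated value.

Distances are one way to look at this saddle point, and bond orders are another. By bond order is meant the Wiberg bond order in the IAO basis, by charge the IAO charge, at B3LYP-D3(BJ)/def2-SVP. The new bonds stand at C1-C3 with a bond order of 0.45 at the transition state and O9-C2 with a bond order of 0.30. Inside the partners, the optimised structure has C1-S4 with a bond order of 1.21, C3-C2 with a bond order of 1.46 and S4-O9 with a bond order of 1.16. C1-C3 has covered 46% of the way to its product bond order, and O9-C2 has covered 32% of the way to its product bond order. The two forming bonds have made 39% of their change in bond order on average. The blind forecast that the transition state would be early holds: this is an early transition state.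

Next we come to the energies. Barriers are counted from the complex of the two partners; unless something else is named they are given in electronic energy with zero-point energy, in the gas phase, at ωB97X-D/def2-TZVP//B3LYP-D3(BJ)/def2-SVP. This step's numbers are for its exo transition state. We begin with the two ends of the step, which are separated by a -14.3 kcal/mol reaction energy in electronic energy with zero-point energy between the minima at the two ends of the path at ωB97X-D/def2-TZVP//B3LYP-D3(BJ)/def2-SVP in the gas phase. Among the frontier orbitals of the two partners, the gap from the HOMO of partner A to the LUMO of partner B at B3LYP-D3(BJ)/def2-SVP, 4.9 eV, is smaller than the gap from the HOMO of partner B to the LUMO of partner A at B3LYP-D3(BJ)/def2-SVP, 5.9 eV. For the cost of bending the partners into shape, the electronic distortion energy of partner B at B3LYP-D3(BJ)/def2-SVP in the gas phase, 8.1 kcal/mol, is smaller than that of partner A, 19.5 kcal/mol. Against that cost stands an electronic interaction energy of -18.1 kcal/mol between the two distorted partners at the transition state at B3LYP-D3(BJ)/def2-SVP in the gas phase. The 19.5 kcal/mol of electronic energy to distort partner A, the 8.1 kcal/mol of electronic energy to distort partner B and the electronic interaction energy of -18.1 kcal/mol between them add up to the barrier of 9.5 kcal/mol in electronic energy above the separated molecules at B3LYP-D3(BJ)/def2-SVP in the gas phase.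

That leaves the climb we wrote at the top of the board as our main question. The calculation arrives at a barrier of 29.6 kcal/mol in electronic energy with zero-point energy above the complex of the two partners at ωB97X-D/def2-TZVP//B3LYP-D3(BJ)/def2-SVP in the gas phase. The blind forecast of 14.0 kcal/mol for the barrier in electronic energy with zero-point energy above the complex of the two partners at ωB97X-D/def2-TZVP//B3LYP-D3(BJ)/def2-SVP in the gas phase lies 15.6 kcal/mol under the calculated value.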